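`CC(C)(C)O[C@H:3]([O:7][CH:6]=[CH2:9])[CH:2]=[CH2:8]`

A: Begin with the ring of atoms in which the bonds change: C3, C2, C8, C9, C6 and O7. In `CC(C)(C)O[C@H:3]([O:7][CH:6]=[CH2:9])[CH:2]=[CH2:8]` five links of that loop are already drawn, and only the two methylene ends C8 and C9 are unconnected.
B: What happens around the loop?
A: C9-C8 forms and O7-C3 breaks. C6-O7 rises to a double bond, C3-C2 rises to a double bond, C9-C6 drops to a single bond, and C2-C8 drops to a single bond. The result is the aldehyde `CC(C)(C)O/[CH:3]=[CH:2]/[CH2:8][CH2:9][CH:6]=[O:7]`, with the tert-butoxy group still on C3.
B: And the shape at the saddle point?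
A: The reacting atoms form a ring of six atoms there, a chair. The saddle point and the minima on both sides were optimised at B3LYP-D3(BJ)/def2-SVP in the gas phase; all other levels are single points on those geometries.
B: Then two things are open. By how much does the barrier differ when another level is applied to these structures? And how high is it at each level?
A: A convention before any energy: unless something else is named, an energy here is an electronic energy at B3LYP-D3(BJ)/def2-SVP in the gas phase, and a barrier is counted from the reactant at its lowest located minimum.
B: Start with the same functional name and the other basis set, without the dispersion term.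
A: There, set against B3LYP-D3(BJ)/def2-SVP, B3LYP/6-31G(d)//B3LYP-D3(BJ)/def2-SVP moves the barrier, counted from the reactant at its lowest located minimum, by 0.8 kcal/mol, which counts as about the same, both in electronic energy in the gas phase.
B: With the dispersion term kept?
A: In that case, set against B3LYP-D3(BJ)/def2-SVP, B3LYP-D3(BJ)/6-31G(d)//B3LYP-D3(BJ)/def2-SVP moves the barrier, counted from the reactant at its lowest located minimum, by 0.5 kcal/mol, which counts as about the same, both in electronic energy in the gas phase.
B: Next the level that keeps the basis set of the geometry.
A: Here, set against B3LYP-D3(BJ)/def2-SVP, PBE0-D3(BJ)/def2-SVP//B3LYP-D3(BJ)/def2-SVP raises the barrier, counted from the reactant at its lowest located minimum, by 3.5 kcal/mol, both in electronic energy in the gas phase.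
B: That leaves the two range-separated levels.
A: For one of them, set against B3LYP-D3(BJ)/def2-SVP, ωB97X-D/6-311+G(d,p)//B3LYP-D3(BJ)/def2-SVP raises the barrier, counted from the reactant at its lowest located minimum, by 5.8 kcal/mol, both in electronic energy in the gas phase. For the other, set against B3LYP-D3(BJ)/def2-SVP, ωB97X-D/def2-SVP//B3LYP-D3(BJ)/def2-SVP raises the barrier, counted from the reactant at its lowest located minimum, by 7.7 kcal/mol, both in electronic energy in the gas phase.
B: Now the heights themselves, level by level.
A: In the calculation, with the saddle point and the minima on both sides kept as optimised at B3LYP-D3(BJ)/def2-SVP, the barrier in electronic energy above the reactant at its lowest located minimum in the gas phase comes to 20.9 kcal/mol at B3LYP-D3(BJ)/def2-SVP, 21.7 kcal/mol at B3LYP/6-31G(d), 20.3 kcal/mol at B3LYP-D3(BJ)/6-31G(d), 24.4 kcal/mol at PBE0-D3(BJ)/def2-SVP, 26.7 kcal/mol at ωB97X-D/6-311+G(d,p) and 28.6 kcal/mol at ωB97X-D/def2-SVP.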